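Student: When somebody quotes the barrier of this cycloaddition, which number is meant?

Tutor: Let us begin with the two molecules as they are drawn. The ylide `C/[N+:7]([CH2-:6])=[CH:5]/C#N` has a positively charged nitrogen, N7, which bears a methyl group. On one side of N7 sits the carbanionic methylene C6, on the other side C5, which carries a cyano group. The alkene `COC(=O)[CH:2]=[CH2:1]` has an unsubstituted methylene end, C1, and next to it C2, which carries the methyl ester group. In the product `COC(=O)[C@H:2]1[C@H:5](C#N)[N:7](C)[CH2:6][CH2:1]1` the bond C5-C2 is new, and so is C6-C1. A saturated ring of five atoms results, in which the cyano group and the ester group stand on neighbouring carbons. The alkene bond C2-C1 drops to a single bond, and so does the ylide's double bond C5-N7. The calculation locates an endo saddle point with the acrylate s-cis.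

How high does that saddle point lie, and from where is the height counted? Does the number stay the same when the level of theory or the medium is changed? A convention has to be fixed before any value is quoted: barriers are counted from the separated molecules; unless something else is named they are given in electronic energy, in the gas phase, at ωB97M-V/def2-TZVP//B3LYP-D3(BJ)/def2-SVP.

For this step the saddle point has a barrier in electronic energy above the separated molecules at ωB97M-V/def2-TZVP//B3LYP-D3(BJ)/def2-SVP in the gas phase that comes to -4.6 kcal/mol. The minus sign belongs to the number.

Now keep the structures and vary only the level: on the geometries optimised at B3LYP-D3(BJ)/def2-SVP, the saddle point's and those of the minima on both sides, the barrier in electronic energy above the separated molecules in the gas phase comes to -9.2 kcal/mol at B3LYP-D3(BJ)/def2-SVP, -7.1 kcal/mol at PBE0-D3(BJ)/def2-TZVP, -6.7 kcal/mol at ωB97X-D/def2-SVP and -4.6 kcal/mol at ωB97M-V/def2-TZVP. Each of these can be set against the level of the geometries. For one of them, in electronic energy in the gas phase, the change from B3LYP-D3(BJ)/def2-SVP to PBE0-D3(BJ)/def2-TZVP//B3LYP-D3(BJ)/def2-SVP raises the barrier, counted from the separated molecules, by 2.1 kcal/mol. For another, in electronic energy in the gas phase, the change from B3LYP-D3(BJ)/def2-SVP to ωB97X-D/def2-SVP//B3LYP-D3(BJ)/def2-SVP raises the barrier, counted from the separated molecules, by 2.6 kcal/mol.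

What remains is the medium around the molecules. With the first continuum, going from the gas phase to a conductor-like polarizable continuum model of toluene at B3LYP-D3(BJ)/def2-SVP, in electronic energy, raises the barrier, counted from the separated molecules, by 1.7 kcal/mol. With the second, going from the gas phase to a conductor-like polarizable continuum model of acetonitrile at B3LYP-D3(BJ)/def2-SVP, in electronic energy, raises the barrier, counted from the separated molecules, by 3.2 kcal/mol.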